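The question is how the reactant below turns into its product, how high the barrier stands, and what the transition state looks like. The forecaster saw the structures and the bonds that change; it saw no number of the calculation. The reaction as drawn is `CC(C)C[C:3](=[CH2:1])[CH2:4][O:8][C:9]#[N:6]>>CC(C)C[C:3]([CH2:1][N:6]=[C:9]=[O:8])=[CH2:4]`. The step drawn here, read from left to right, is a [3,3]-sigmatropic rearrangement of an allylic cyanate or thiocyanate to an isocyanate or isothiocyanate.

Read the reactant along its chain of reacting atoms. C1 is the methylene end of a double bond to C3. C3 carries the isobutyl group and is joined to C4, a methylene carbon. C4 is bonded to O8, O8 to C9, and C9 holds N6 by a triple bond. At the transition state these six atoms form a ring. N6-C1 forms and O8-C4 breaks. In the same step C3-C1 drops to a single bond and C4-C3 rises to a double bond. C9-O8 rises to a double bond, and N6-C9 goes from a triple bond to a double bond. The oxygen leaves C4 and stays on C9, and the nitrogen at the end of the cyano group ends up on C1. C9 then has a double bond to each of N6 and O8. Both sides hold the same atoms and no formal charge, and the isobutyl group is drawn alike on both.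

The forecaster reasoned that the breaking carbon-oxygen single bond was strongly polarized. It pictured the allyl fragment at the transition state with partial cationic character and the cyanate fragment with partial anionic character. The isobutyl group on the central allyl carbon should stabilize that partial positive charge and should hold the barrier down. The forecaster judged that the step would run markedly downhill, since a strong carbon-oxygen double bond would replace a weaker carbon-oxygen single bond and the cyano triple bond. A step of that kind should reach its saddle point early. The breaking carbon-oxygen bond should then be only moderately stretched, and the forming nitrogen-carbon bond should still be long.

Now the energy. What follows is electronic energy with zero-point energy at ωB97M-V/def2-TZVP on geometries from B3LYP-D3(BJ)/def2-SVP in the gas phase, with each barrier counted from the reactant at its lowest located minimum, wherever nothing else is named. With the saddle point and the minima on both sides kept as optimised at B3LYP-D3(BJ)/def2-SVP, the barrier in electronic energy with zero-point energy above the reactant at its lowest located minimum in the gas phase comes to 15.8 kcal/mol at B3LYP-D3(BJ)/def2-SVP, 14.9 kcal/mol at B3LYP/6-31G(d), 21.7 kcal/mol at M06-2X/6-311+G(d,p), 19.0 kcal/mol at ωB97X-D/def2-TZVP and 19.1 kcal/mol at ωB97M-V/def2-TZVP. The blind forecast of 22.0 kcal/mol for the barrier in electronic energy with zero-point energy above the reactant at its lowest located minimum at ωB97M-V/def2-TZVP//B3LYP-D3(BJ)/def2-SVP in the gas phase turned out 2.9 kcal/mol too high. For the step as a whole, the calculation arrives at a reaction energy of -26.5 kcal/mol between the reactant and the product, each at its lowest located minimum, in electronic energy with zero-point energy at ωB97M-V/def2-TZVP//B3LYP-D3(BJ)/def2-SVP in the gas phase.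

A surrounding medium is the next question. Going from the gas phase to the SMD (solvation model based on density) continuum model of acetonitrile at B3LYP-D3(BJ)/def2-SVP, in electronic energy, lowers the barrier, counted from the reactant at its lowest located minimum, by 2.2 kcal/mol. Going from the gas phase to the SMD (solvation model based on density) continuum model of toluene at B3LYP-D3(BJ)/def2-SVP, in electronic energy, lowers the barrier, counted from the reactant at its lowest located minimum, by 1.5 kcal/mol.

Next comes the geometry, at a saddle point that carries a single imaginary frequency of 298i cm-1. On the breaking side, the path opens with O8-C4 at 1.47 Å at the reactant end of the path, and the saddle point has O8-C4 at 2.01 Å at the transition state. The forecast of 1.95 Å for O8-C4 turned out 0.06 Å too short, which counts as a hit. On the forming side, the product has N6-C1 at 1.44 Å at the product end of the path, and the saddle point has N6-C1 at 2.44 Å at the transition state. The forecast of 2.28 Å for N6-C1 turned out 0.16 Å too short.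

The electrons at the saddle point are the last question. The bond orders are of Wiberg's kind, in the IAO basis and the charges are IAO charges, at B3LYP-D3(BJ)/def2-SVP. The bond that forms and the bond that breaks come in with a bond order of 0.18 for N6-C1 at the transition state and a bond order of 0.36 for O8-C4. Along the oxygen, carbon and nitrogen part of the ring, the optimised structure has a bond order of 1.50 for C9-O8 and a bond order of 2.40 for N6-C9. In the three-carbon part it has a bond order of 1.36 for C4-C3 and a bond order of 1.56 for C3-C1. Measured against the two ends of the path, N6-C1 has made 18% of its change in bond order, and O8-C4 has made 58% of its change in bond order. At the transition state, N6-C1 is less advanced than O8-C4, and along the path O8-C4 changes before N6-C1. N6-C1 makes up 44% of the stretching of the two forming and breaking bonds in the imaginary mode, and O8-C4 makes up 56% of the stretching of the two forming and breaking bonds in the imaginary mode. As for the course of the path, along the path the bonds change in one stage. On average the two forming and breaking bonds stand at 38% of their change in bond order at the transition state. The blind forecast that the transition state would be early holds: the transition state is early.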